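`C1O[CH2:8][CH2:3][C@@H:2]1[OH:6]`

The hydroxyl group O6-H6 sits on C2 of `[OH:6][C@H:2]1[CH2:3][CH2:8]OC1`, a saturated five-membered ring with one oxygen atom; that ring oxygen sits on C8, and the methylene carbon C3 stands between C2 and C8. The reaction as drawn is `C1O[CH2:8][CH2:3][C@@H:2]1[OH:6]>>[H][H].C(O[CH:8]=[CH2:3])[CH:2]=[O:6]`. The steps classed with this one are steps that start from one molecule, taken from two public data sets and computed anew; they share one pattern of bonds with it: a hydrogen-hydrogen bond forms, a carbon-carbon bond breaks, a carbon-hydrogen bond breaks, a hydrogen-oxygen bond breaks, a carbon-carbon single bond becomes a double bond and a carbon-oxygen single bond becomes a double bond. The class takes in which changing bonds share an atom and leaves out all else in a structure; in size the members go up to 8 non-hydrogen atoms. C2 is a secondary alcohol carbon: besides O6 and one hydrogen it bears C3 and an unlabelled ring methylene, which links it to the ring oxygen. C8 bears H8, a second hydrogen, C3 and the ring oxygen. The C8-H8 bond breaks, the O6-H6 bond breaks, and H6-H8 forms, giving the hydrogen molecule `[H][H]`. The C2-C3 bond breaks and the five-membered ring opens. At the saddle point the reacting atoms H8, C8, C3, C2, O6 and H6 form a ring of six atoms. In the open-chain product `[CH2:3]=[CH:8]OC[CH:2]=[O:6]`, C3-C8 rises to a double bond and O6-C2 rises to a double bond: C8 now bears the former ring oxygen and one hydrogen, C3 is a terminal methylene, and C2 is an aldehyde carbon. Both barriers are electronic energies in the gas phase, counted from the minimum at the reactant end of the path, on geometries from B3LYP-D3(BJ)/def2-SVP. At B3LYP/def2-SVP this step's barrier is 77.9 kcal/mol, at B3LYP-D3(BJ)/def2-SVP 77.0 kcal/mol: a move by -0.9 kcal/mol. Eight of ten of the 42 steps of its class computed alike show a move between -1.9 kcal/mol and -1.1 kcal/mol, with a median of -1.5 kcal/mol: this step lies over the upper end of that span. For a next step of this class computed alike, add the class's median to its barrier at B3LYP/def2-SVP and allow 0.4 kcal/mol either way for the barrier at B3LYP-D3(BJ)/def2-SVP: of the steps counted, eight of ten or more bear that out. Taken as it is, this step's barrier at B3LYP/def2-SVP misses the one at B3LYP-D3(BJ)/def2-SVP by 0.9 kcal/mol; once the median is added the distance is 0.6 kcal/mol (the sum: 76.4 kcal/mol): outside the allowance. The 42 steps counted include this step.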